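In `c1(cc(OCc2nc(-c3ccc(cc3)C(F)(F)F)oc2C)ccc1)/C=C/[C@H](n1[c:8]([nH:6]c(o1)=O)=[O:4])C.C[OH:7]>>C(/c1cc(OCc2nc(oc2C)-c2ccc(C(F)(F)F)cc2)ccc1)=C\[C@H](n1[c:8]([OH:4])[n:6]c(=O)o1)C.C[OH:7]`, O4-H7 and H6-O7 have to form, and N6-H6 and H7-O7 have to break. The change drawn is a proton shift from a nitrogen to the oxygen of the carbonyl group beside it, with methanol carrying the proton.

What surrounds the reacting atoms? The substrate holds a five-membered ring of two nitrogens, one oxygen and two carbons, and each of these carbons bears a carbonyl oxygen. N6 bears H6 and lies between those two carbons; C8 is the carbon that bears O4. The other ring neighbour of C8 is the nitrogen with the side chain, which has a stereocentre next to the ring and then a carbon-carbon double bond. O7 bears a methyl group and H7 on the left of the arrow, and a methyl group and the former H6 on the right. O7 thus gives up one hydrogen and takes up another. In the product, C8-O4 becomes single and N6-C8 gains double-bond character.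

The drawings leave several things open. Where do H6 and H7 stand at the saddle point: nearer their old partners or their new ones? How much bonding does each contact carry there?

The reactant side has an N6-H6 length of 1.02 Å at the reactant end of the path and an H7-O7 distance of 0.97 Å at the start of the path. The saddle point shows lengths of 1.41 Å for O4-H7 and 1.08 Å for H6-O7 and 1.49 Å for N6-H6 and 1.09 Å for H7-O7. The product side has O4-H7 of length 1.01 Å at the path's product end and an H6-O7 distance of 0.97 Å at the product end of the path.

Throughout, GFN2-xTB yielded the Wiberg bond orders. For H6, the calculation returns N6-H6 with a bond order of 0.21 in the transition structure and H6-O7 with a bond order of 0.63. For H7, the computed pair is O4-H7 with a bond order of 0.23 and H7-O7 with a bond order of 0.60. And what of the two bonds whose drawn orders differ across the arrow? The computed structure shows N6-C8 with a bond order of 1.29 and C8-O4 with a bond order of 1.41.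

How high does the barrier lie, and where does the step end? The zero is the complex of the two partners, with gas-phase free energy (low modes treated after Grimme, 1 atm and 298 K). The neural network potential OrbMol v2 provided the energies and structures. The potential approximates ωB97M-V/def2-TZVPD. Electronic energies were corrected by a small network taught on related steps at the potential's target DFT level. The calculation gives a barrier that comes to 15.4 kcal/mol. The balance of the step is a 10.3 kcal/mol reaction energy between the two end minima, with the products still together as one complex. Just one starting arrangement and conformer of the partners was followed. The thermal terms come from the uncorrected potential.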